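I start with the ring in which the bonds change, and with the reaction that holds it: `CC(=O)O/[CH:1]=[CH:8]/[CH:7]=[CH2:2].CC(=O)OC[CH:4]=[O:5]>>CC(=O)OC[C@@H:4]1[CH2:2][CH:7]=[CH:8][C@@H:1](OC(C)=O)[O:5]1`. At the saddle point the reacting atoms form a ring of six atoms: C1, C8, C7, C2, C4 and O5. The step drawn here, read from left to right, is a hetero-Diels-Alder reaction of a diene with a heterodienophile. The diene is `[CH2:2]=[CH:7]/[CH:8]=[CH:1]/OC(C)=O`. Its C1 carries the acetoxy group, and its C2 is the methylene end. The heterodienophile is `CC(=O)OC[CH:4]=[O:5]`. Its C4 is the aldehyde carbon, O5 is the aldehyde oxygen, and C4 carries the acetoxymethyl group.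

Two bonds form. C2-C4 is one new bond. C1-O5 is the other. I read the rest off the drawing. C7-C8 rises to a double bond. C2-C7 drops to a single bond. C8-C1 drops to a single bond. C4-O5 drops to a single bond. That leads to `CC(=O)OC[C@@H:4]1[CH2:2][CH:7]=[CH:8][C@@H:1](OC(C)=O)[O:5]1`, where C1 carries the acetoxy group and is bonded to O5. The transition state is exo, with acetoxymethyl as the reference group.

Now the open questions. How high is the barrier? What is the reaction energy? How far do these numbers differ from level to level?

I fix the structures now. The saddle point and the minima on both sides were optimised at B3LYP-D3(BJ)/def2-SVP. Every other level here is a single point on those geometries. The level is B3LYP-D3(BJ)/def2-SVP in the gas phase, the energies are given in electronic energy and a barrier is counted from the separated molecules, unless something else is named.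

I begin with the geometry's own level. The step has a barrier of 11.7 kcal/mol in electronic energy above the separated molecules at B3LYP-D3(BJ)/def2-SVP in the gas phase. The reaction has a reaction energy that comes to -32.2 kcal/mol in electronic energy between the separate, relaxed molecules of the two sides at B3LYP-D3(BJ)/def2-SVP in the gas phase.

Next I change the basis set alone. What happens to the two numbers? The step now has a barrier of 17.3 kcal/mol in electronic energy above the separated molecules at B3LYP-D3(BJ)/def2-TZVP//B3LYP-D3(BJ)/def2-SVP in the gas phase. The reaction has a reaction energy that comes to -25.4 kcal/mol in electronic energy between the separate, relaxed molecules of the two sides at B3LYP-D3(BJ)/def2-TZVP//B3LYP-D3(BJ)/def2-SVP in the gas phase. I want the shift as well. With B3LYP-D3(BJ)/def2-SVP as the reference, B3LYP-D3(BJ)/def2-TZVP//B3LYP-D3(BJ)/def2-SVP gives a barrier, counted from the separated molecules, that is 5.6 kcal/mol higher, in electronic energy in the gas phase.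

I move on to the next level. The structures stay as they were. The step comes out with a barrier of 20.9 kcal/mol in electronic energy above the separated molecules at B3LYP/6-31G(d)//B3LYP-D3(BJ)/def2-SVP in the gas phase. For the two ends of the reaction I note a reaction energy that comes to -25.8 kcal/mol in electronic energy between the separate, relaxed molecules of the two sides at B3LYP/6-31G(d)//B3LYP-D3(BJ)/def2-SVP in the gas phase. Again I ask for the shift. With B3LYP-D3(BJ)/def2-SVP as the reference, B3LYP/6-31G(d)//B3LYP-D3(BJ)/def2-SVP gives a barrier, counted from the separated molecules, that is 9.2 kcal/mol higher, in electronic energy in the gas phase.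

One level remains. I ask the same three things of it. The step comes out with a barrier of 18.7 kcal/mol in electronic energy above the separated molecules at ωB97X-D/6-311+G(d,p)//B3LYP-D3(BJ)/def2-SVP in the gas phase. For the two ends I note a reaction energy that comes to -33.1 kcal/mol in electronic energy between the separate, relaxed molecules of the two sides at ωB97X-D/6-311+G(d,p)//B3LYP-D3(BJ)/def2-SVP in the gas phase. Now the last shift. With B3LYP-D3(BJ)/def2-SVP as the reference, ωB97X-D/6-311+G(d,p)//B3LYP-D3(BJ)/def2-SVP gives a barrier, counted from the separated molecules, that is 7.0 kcal/mol higher, in electronic energy in the gas phase.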